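The forecaster thought of symmetry on first sight of `O=[C:4]1[N:8](Cc2ncco2)[C:1](=O)[N:7]1Cc1ncco1>>O=[C:4]=[N:8]Cc1ncco1.O=[C:1]=[N:7]Cc1ncco1`. The step drawn here, read from left to right, is an uncatalysed gas-phase cycloreversion of an isocyanate dimer (a 1,3-diazetidine-2,4-dione). The four-membered ring alternates two nitrogens, N7 and N8, with two carbonyl carbons, C1 and C4, and each nitrogen bears a methylene that links it to an oxazole ring. As drawn, N8-C1 and C4-N7 break, N8-C4 and N7-C1 rise to double bonds, and each carbonyl oxygen stays on its carbon, which leaves two identical isocyanate molecules.

With the same group on both nitrogens, the two breaking bonds were expected to stretch in step and to reach equal lengths at the transition state. The forecaster judged that the methylene would insulate the oxazolylmethyl groups from the ring, so that they should neither raise nor lower the barrier much. The forecaster expected the opening of the ring and the split of one molecule into two to reduce the cost in free energy. It reasoned that two strong amide-like carbon-nitrogen bonds breaking at once should remain the main cost. The forecaster assumed that the dissociation would be uphill in enthalpy. The forecaster concluded that bond breaking should outweigh the weak new double-bond character at the transition state. A late transition state should then result, with both breaking bonds stretched to one common length.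

How high the climb is comes next. What follows is free energy (harmonic, 1 atm) at ωB97M-V/def2-TZVP on geometries from B3LYP-D3(BJ)/def2-SVP in the gas phase wherever nothing else is named, with each barrier counted from the minimum at the reactant end of the path. The calculation gives a barrier of 36.0 kcal/mol in free energy (harmonic, 1 atm) above the minimum at the reactant end of the path at ωB97M-V/def2-TZVP//B3LYP-D3(BJ)/def2-SVP in the gas phase. The blind forecast of 38.0 kcal/mol for the barrier in free energy (harmonic, 1 atm) above the minimum at the reactant end of the path at ωB97M-V/def2-TZVP//B3LYP-D3(BJ)/def2-SVP in the gas phase was 2.0 kcal/mol too high, which counts as a hit. Between the reactant ring and the pair of isocyanate molecules lies a reaction energy of 5.2 kcal/mol in free energy (harmonic, 1 atm) between the minima at the two ends of the path at ωB97M-V/def2-TZVP//B3LYP-D3(BJ)/def2-SVP in the gas phase.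

Next comes the saddle point itself, whose structure has a single imaginary frequency of 365i cm-1. Of the stretching of the two breaking bonds in the imaginary mode, N8-C1 makes up 48%. The path has a single stage. The optimised ring has N8-C1 measuring 1.43 Å at the reactant end of the path and C4-N7 measuring 1.42 Å. Moving to the transition state, the structure has N8-C1 measuring 1.70 Å at the transition state. The forecast of 2.15 Å for N8-C1 was 0.45 Å too long. The other breaking bond shows C4-N7 measuring 2.31 Å. The forecast of 2.15 Å for C4-N7 was 0.16 Å too short. The forecast that the breaking bonds would stretch in step to equal lengths does not hold.

The same structure has an electronic side as well. Bond orders are Wiberg bond orders in the IAO basis and charges are IAO charges, at B3LYP-D3(BJ)/def2-SVP. The two breaking bonds stand at a bond order of 0.54 for N8-C1 at the transition state and a bond order of 0.14 for C4-N7. The two bonds that remain in the fragments carry a bond order of 1.56 for N8-C4 and a bond order of 1.56 for N7-C1. The charge on one ring nitrogen runs from -0.24 e on N7 at the reactant end of the path to -0.45 e on N7 at the transition state. The charge on one ring carbon runs from 0.52 e on C4 at the reactant end of the path to 0.60 e on C4 at the transition state. N8-C1 has covered 45% of the way to its product bond order, while C4-N7 has covered 86% of the way to its product bond order. The two breaking bonds have made 66% of their change in bond order on average. The blind forecast that the transition state would be late holds: the transition state is late.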